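`[cH:1]1c(cc[c:4]([O:5]CC(C)C)[c:8]1-[c:6]1[cH:2]ccc([C@H]2N[C@@]3(CC2)C(N(CC3)C)=O)[c:7]1F)C`
`[c:15]1([c:9](-[c:13]2[c:12]3[cH:16]cc(Cn4cc([C@@](O)(C(F)(F)F)CC)nn4)cc3nc([cH:10]2)C(=O)N)[cH:11]ccc1)F`
`[nH:20]1nc([c:18]([c:17]1-[c:22]1[c:19](cc(F)c[cH:24]1)F)[N+]([O-:21])=O)C(F)(F)F`

Two benzene rings joined by one single bond, C8-C6, form the core of `[cH:1]1c(cc[c:4]([O:5]CC(C)C)[c:8]1-[c:6]1[cH:2]ccc([C@H]2N[C@@]3(CC2)C(N(CC3)C)=O)[c:7]1F)C`, compound P. The first ring carries a methyl group and an isobutoxy chain; the second carries a fluorine and, on the carbon next to C7, a saturated five-membered ring with a nitrogen-hydrogen unit, which shares its outer carbon with a five-membered lactam bearing an N-methyl group. Both geometries and energies were produced by a neural network potential named OrbMol v2. Of the four atoms beside the axis of compound P, C4 bears an ether oxygen, C1 bears a hydrogen, C7 bears a fluorine and C2 bears a hydrogen. Going through the plane brings C4 of compound P past C2 and C1 past C7. The step, each time, is a turn about the bond between two aromatic rings, through the flat form. At the outset the twist about C8-C6 of compound P is about 60°, at the top 1°, at the finish about 55°. Where C4 of compound P passes C2, O5···H2 closes to 1.96 Å at the top.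

A quinoline and a benzene ring are joined through C13-C9 in `[c:15]1([c:9](-[c:13]2[c:12]3[cH:16]cc(Cn4cc([C@@](O)(C(F)(F)F)CC)nn4)cc3nc([cH:10]2)C(=O)N)[cH:11]ccc1)F`, compound Q. The quinoline holds a carboxamide on the carbon beside its ring nitrogen, and a methylene bridge on its carbocyclic ring leads to a triazole, which in turn bears a tertiary carbon with hydroxyl, ethyl and trifluoromethyl groups. Of the four atoms beside the axis of compound Q, C15 bears a fluorine, C11 bears a hydrogen, C12 belongs to a fused ring and C10 bears a hydrogen. In the flat form of compound Q C12 lines up with C11, and C10 with C15. The angle between the two ring planes of compound Q is about 60° at the outset, 10° at the top and about 65° at the finish. At the top, where C12 of compound Q meets C11, H16···H11 is down to 1.62 Å.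

A five-membered pyrazole ring and a benzene ring are joined through C17-C22 in `[nH:20]1nc([c:18]([c:17]1-[c:22]1[c:19](cc(F)c[cH:24]1)F)[N+]([O-:21])=O)C(F)(F)F`, compound R. The pyrazole also holds a trifluoromethyl group, on the carbon beside C18, while a second fluorine on the benzene ring stands opposite C22. Next to the axis of compound R, C19 bears a fluorine, C24 bears a hydrogen, C18 bears a nitro group and N20 bears a hydrogen. At the top C18 of compound R faces C24 and N20 faces C19. The twist of one ring against the other of compound R is about 45° at the outset, 8° at the top and about 50° at the finish. The potential was fitted to ωB97M-V/def2-TZVPD.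

With the three axes and their neighbours laid out, how do the barriers rank? Barriers count from the starting minimum, in gas-phase electronic energy. The calculation assigns a barrier of 8.5 kcal/mol for compound P and a 15.5 kcal/mol barrier for compound Q. It also gives a 2.6 kcal/mol barrier for compound R. One starting conformer of each molecule was followed. The end minus the start of compound P comes to 0.1 kcal/mol, and the two count as level. The end minus the start of compound Q comes to 0.0 kcal/mol, and the two count as level. Each molecule has one computed transition state here, and more may exist. End minus start of compound R is 0.1 kcal/mol, too little to call one the lower. From the lowest barrier to the highest the order is compound R, compound P, compound Q. The ring systems on the three axes are a pair of benzene rings, a quinoline with a benzene ring, and a pyrazole with a benzene ring. These are different molecules, so a gap in barrier need not come from the axis alone.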